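The forecaster could see the structures, the bonds that change, the level and the medium, and it could see no number of the calculation. The step as drawn runs `C/[N:3]=[N+:8](\C)[N-:9]C.C[C:6]#[C:1]Br>>C[N:3]1[N:8](C)[N:9](C)[C:1](Br)=[C:6]1C`. As drawn, from left to right, this step is a 1,3-dipolar cycloaddition of an azimine to an alkyne. Partner A is `C/[N:3]=[N+:8](\C)[N-:9]C`, which bears N3, N8 and N9, and partner B is `C[C:6]#[C:1]Br`, which bears C1 and C6.

What can be read off the drawing? In partner A three nitrogens form a chain, and each carries a methyl group. N8 stands in the middle with the formal positive charge. N9 stands at one end with the formal negative charge, and N3 stands at the other end, double-bonded to N8. In partner B a triple bond joins C1, which carries bromine, to C6, which carries a methyl group. The drawing asks for two new bonds, N3-C6 and N9-C1, and these close a ring of five atoms. What cannot be read off is how high the climb to this ring is, how long the new bonds are at the saddle point, and where on the path that point lies.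

The forecaster mistakenly reasoned that N9 with its formal negative charge would be the more nucleophilic end of the dipole, when in fact N3 and N9 are substituted alike and share that charge by resonance. It reasoned that the bromine on C1 would make that carbon the better acceptor. It thought that the methyl group on C6 would slow the approach of N3. The forecaster concluded that N9-C1 should be the shorter of the two forming bonds at the transition state. It judged the azimine a reactive partner and the alkyne a reasonable one, and it guessed a barrier above the complex from that. The forecaster reasoned that a strongly exothermic step should keep the transition state from being late. It expected the forming bonds to stay above single-bond lengths, and it pictured the saddle point as central.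

How high, then, is the climb? Energies are given in electronic energy at ωB97M-V/def2-TZVP//B3LYP-D3(BJ)/def2-SVP in the gas phase, unless something else is named, and a barrier is counted from the complex of the two partners. With the saddle point and the minima on both sides kept as optimised at B3LYP-D3(BJ)/def2-SVP, the barrier in electronic energy above the complex of the two partners in the gas phase comes to 16.8 kcal/mol at B3LYP-D3(BJ)/def2-SVP, 15.7 kcal/mol at B3LYP-D3(BJ)/6-31G(d), 18.4 kcal/mol at B3LYP-D3(BJ)/def2-TZVP, 17.5 kcal/mol at M06-2X/6-31G(d) and 19.5 kcal/mol at ωB97M-V/def2-TZVP. The blind forecast of 16.0 kcal/mol for the barrier in electronic energy above the complex of the two partners at ωB97M-V/def2-TZVP//B3LYP-D3(BJ)/def2-SVP in the gas phase was 3.5 kcal/mol too low.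

And what waits at the far end? The path ends with a reaction energy in electronic energy between the minima at the two ends of the path at ωB97M-V/def2-TZVP//B3LYP-D3(BJ)/def2-SVP in the gas phase that comes to -51.0 kcal/mol.

Which orbitals do the two partners bring to the encounter? Partner A brings the HOMO of partner A at -5.3 eV at B3LYP-D3(BJ)/def2-SVP and the LUMO of partner A at -0.7 eV at B3LYP-D3(BJ)/def2-SVP. Partner B brings the HOMO of partner B at -6.9 eV at B3LYP-D3(BJ)/def2-SVP and the LUMO of partner B at 0.3 eV at B3LYP-D3(BJ)/def2-SVP. The gap from the HOMO of partner B to the LUMO of partner A at B3LYP-D3(BJ)/def2-SVP, 6.2 eV, is larger than the gap from the HOMO of partner A to the LUMO of partner B at B3LYP-D3(BJ)/def2-SVP, 5.6 eV.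

How long is each new bond at the saddle point? The optimised structure has N3-C6 measuring 2.25 Å at the transition state. The forecast of 2.35 Å for N3-C6 was 0.10 Å too long, which counts as a hit. For the other new bond the same structure has N9-C1 measuring 2.19 Å. The forecast of 2.15 Å for N9-C1 was 0.04 Å too short, which counts as a hit. What do the two bonds come to in the ring? The ring itself has N3-C6 measuring 1.42 Å at the product end of the path and N9-C1 measuring 1.42 Å.

That leaves the question of how much of each change has happened at the saddle point, and for this a measure of bonding has to be named. Here bond orders are Wiberg bond orders in the IAO basis and charges are IAO charges, at B3LYP-D3(BJ)/def2-SVP. The saddle point shows a bond order of 0.27 for N3-C6 at the transition state and a bond order of 0.29 for N9-C1. The bonds of the dipole and the alkyne carry a bond order of 1.32 for N3-N8, a bond order of 2.44 for C6-C1 and a bond order of 1.33 for N8-N9. Counted against the whole path, N3-C6 has made 26% of its change in bond order, and N9-C1 has made 28% of its change in bond order. The two forming bonds have made 27% of their change in bond order on average. The blind forecast that the transition state would be central does not hold: the saddle point is early.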